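What can I read off this step from its structures, atom by atom?

Start with the groups at the reacting atoms in the drawing: `C1CC1[N+:4](=[CH2:8])[O-:7].FC(F)(F)[C:3]#[N:1]>>FC(F)(F)[C:3]1=[N:1][CH2:8][N:4](C2CC2)[O:7]1`. As drawn, from left to right, this step is a 1,3-dipolar cycloaddition of a nitrone to a nitrile.

On the left stands the nitrone. Its N4 carries a cyclopropyl group, a three-membered carbon ring joined to N4 through one of its carbons, and N4 is also bonded to O7 and to the methylene carbon C8. N4 bears the positive formal charge and O7 the negative one. Beside it stands the nitrile, in which C3 is triple-bonded to N1 and carries a trifluoromethyl group, three fluorines on one carbon. N1 is the terminal atom of that molecule.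

Two bonds are new on the product side: C8-N1 forms, joining the methylene carbon to the nitrile nitrogen, and O7-C3 forms, joining the nitrone oxygen to the nitrile carbon. No bond is gone outright. C8-N4 drops to a single bond, and N1-C3 drops to a double bond. The right side is one neutral molecule, a five-membered ring that runs C3, N1, C8, N4, O7 and closes back on C3.

Reaction energies are differences between the separate, relaxed molecules of the two sides; one set of geometries, optimised at B3LYP-D3(BJ)/def2-SVP, serves both levels; the energies are electronic, in the gas phase. From B3LYP/def2-SVP to B3LYP-D3(BJ)/def2-SVP this step's reaction energy goes from -28.4 kcal/mol to -32.7 kcal/mol; the shift is -4.3 kcal/mol. Over 67 counted steps of this class, the median shift is -5.8 kcal/mol, with eight of ten between -6.9 kcal/mol and -4.8 kcal/mol; among those counted, this step lies over that span. For a further step in this class, its reaction energy at B3LYP/def2-SVP less 5.8 kcal/mol stands for the one at B3LYP-D3(BJ)/def2-SVP, give or take 1.1 kcal/mol, as far as that span reaches from the median; the margin tells how well the one level can stand in for the other in this class, not how accurate either is. On this step: -28.4 kcal/mol less 5.8 kcal/mol gives -34.2 kcal/mol, where B3LYP-D3(BJ)/def2-SVP gives -32.7 kcal/mol; 1.5 kcal/mol apart, outside the margin.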